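`c1cc(ccc1S(=O)(=O)N)-c1c([s:4][c:1]([c:7]1[CH3:6])-[c:3]1[c:2](ccc[cH:8]1)[Cl:9])C(CC)=O`

Start with the neighbours of the bond you asked about, C3-C1, which joins the benzene ring carrying the chlorine to the five-membered sulfur ring: `c1cc(ccc1S(=O)(=O)N)-c1c([s:4][c:1]([c:7]1[CH3:6])-[c:3]1[c:2](ccc[cH:8]1)[Cl:9])C(CC)=O`. Of the four atoms beside the axis, C8 bears a hydrogen, C2 bears a chlorine, S4 is bare and C7 bears a methyl group. The other end of the sulfur ring holds a propanoyl group and a benzene ring with a sulfonamide group. No bond forms or breaks: this is a turn around the bond that joins two aromatic rings, by way of the flat form. Picture the chlorine-bearing ring spinning on C3-C1 while the sulfur ring stays still, and follow the atoms at its rim. In the flat form C2 lines up with S4, and C8 with C7. Your question was what that passage costs. Coordinates and energies were taken from a neural network potential, OrbMol v2.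

Working from the drawing alone, the forecaster began by comparing the flat arrangements open to this ring pair and judged this one the better, as it set the chlorine against sulfur and the little hydrogen against the methyl, whereas chlorine against methyl looked far worse. Even so, the forecaster held that this flat form carried real strain, with H8 pushing into the methyl group much as in a phenyl ring beside an ortho methyl. The chlorine, the forecaster reasoned, sat at about touching distance from S4, though the splayed substituents of the five-membered ring and a weak attraction between sulfur and chlorine seemed likely to soften that contact. Some relief was credited to angle bending at C1 and C3, and the conjugation regained in the flat form was thought to offset a little more. The minimum was therefore pictured as strongly twisted yet short of perpendicular, as some conjugation between the rings still paid. The distant propanoyl group and the sulfonamide-bearing aryl ring were given almost no say, and the barrier was put at a moderate height.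

Now the calculation. The potential stands in for ωB97M-V in def2-TZVPD. Begin with the shape of the path. The angle between the two ring planes goes from about 70° at the start to 1° at the saddle and to about 70° at the end. The torsion angle C2-C3-C1-C7 measures -179° at the transition state. Next, look at the frame around the moving bond. C3-C1 goes from 1.48 Å at the start to 1.49 Å at the saddle and to 1.48 Å at the end. The angle C2-C3-C1 runs from 122° through 126° at the saddle point to 122°. Then look at the rim, where the neighbours meet. Where C2 passes S4, the nearest approach is Cl9···S4 at 2.93 Å. Where C8 passes C7, H8···H6 closes to 1.97 Å in the transition structure. Now for the answer to your question. Barriers start from the starting minimum, in gas-phase electronic energy. Reading the energies along the path, the molecule makes a climb of 9.1 kcal/mol to the saddle point. The path was followed from one initial conformer. The second half of the path descends through the same contacts in reverse. The end lies at 0.2 kcal/mol against the start, which counts as level. Now hold that answer against the forecast. The guess of 5.5 kcal/mol for the barrier proved 3.6 kcal/mol too low. Its picture of the start gets a verdict too. On the twist at the start the forecaster gave 60°, which is about 10° too narrow. Keep this limit in view as you use these numbers. The passage with C2 facing C7 was not computed.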